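Notes to self on the acid plus ethene exchange. On seeing the structures, the forecaster thought of a four-centre swap in which two single bonds trade partners around a small ring. The reaction as drawn is `C[C:9](=O)[OH:2].C=[CH2:1]>>C[CH:9]=O.C=[CH:1][OH:2]`, with reactants `C[C:9](=O)[OH:2]` and `C=[CH2:1]`, and products `C[CH:9]=O` and `C=[CH:1][OH:2]`. Reading it off the drawing: C1-H1 breaks and C9-O2 breaks, while C9-H1 forms and O2-C1 forms. The four reacting atoms C1, H1, C9 and O2 make up a ring of four atoms at the transition state.

Now the reasoning behind the guesses. The forecaster reasoned that nothing in the structures would make this step easy. It reasoned that a vinylic hydrogen sits in a very strong bond and that it would have to be handed over with hydridic character. The forecaster argued that the acid carbon would accept such a hydrogen only reluctantly, since the lone pair of the hydroxyl oxygen was thought to stabilise the acid by delocalisation into the carbonyl group. Cutting the acyl carbon-oxygen bond should, in the forecaster's view, throw that stabilisation away. The forecaster pictured poor orbital overlap for the migrating hydrogen inside the small ring. The forecaster judged the product pair to be the poorer side in energy, so the barrier was expected to be very high. From the same reasoning the forecaster concluded that the transition state should look like the products. It expected the hydrogen to sit closer to its new carbon than to its old one, with the breaking bond to hydrogen stretched a good deal.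

Next, what the calculation gives, geometry before energy. The saddle point shows C9-H1 at 1.53 Å and O2-C1 at 1.70 Å and C1-H1 at 1.23 Å and C9-O2 at 1.79 Å at the transition state. The guess that the hydrogen would sit closer to its new carbon than to its old one does not hold. For my own bookkeeping on what the electronic measures mean: the bond orders are of Wiberg's kind, in the IAO basis and the charges are IAO charges, at B3LYP-D3(BJ)/def2-SVP on the data set's geometries. For the two bonds to hydrogen the calculation gives a bond order of 0.61 for C1-H1 at the transition state and a bond order of 0.27 for C9-H1. For the two bonds to oxygen it gives a bond order of 0.47 for C9-O2 and a bond order of 0.57 for O2-C1. On how far each bond to hydrogen has come: C1-H1 has made 36% of its change in bond order, and C9-H1 has made 30% of its change in bond order. On the two bonds to oxygen: C9-O2 has made 57% of its change in bond order, and O2-C1 has made 53% of its change in bond order. Two facts worth noting beside these shares: at the transition state, C9-O2 is further along than C9-H1, and C9-O2 is further along than C1-H1 at the transition state. Over the whole ring, on average the four forming and breaking bonds stand at 44% of their change in bond order at the transition state. The charges are worth a line too: the calculation puts a charge of 0.08 e on H1 and a charge of -0.02 e on C1. On the other two ring atoms it puts a charge of -0.50 e on O2 and a charge of 0.43 e on C9.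

Now the energies. Energies are given in electronic energy at B3LYP-D3/TZVP in the gas phase, unless something else is named, and a barrier is counted from the separate reactants, each as the data set optimised it on its own. The saddle point and the energies, at B3LYP-D3/TZVP, come from the RGD1 data set, which assigned the saddle point to this reaction with a trained classifier and reports no path followed from it at a DFT level; ours, on the data set's geometries, are the bond orders and charges, at B3LYP-D3(BJ)/def2-SVP. For the forward direction the calculation gives a barrier of 87.1 kcal/mol in electronic energy at B3LYP-D3/TZVP in the gas phase (above the separate reactants, each as the data set optimised it on its own). Between the two sides it gives a 16.2 kcal/mol reaction energy in electronic energy at B3LYP-D3/TZVP in the gas phase (between the molecules of the two sides, each as the data set optimised it on its own). For the way back it gives a reverse barrier in electronic energy at B3LYP-D3/TZVP in the gas phase (above the separate products, each as the data set optimised it on its own) that comes to 70.9 kcal/mol.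

Then the verdicts, item by item. On the height of the barrier: the blind forecast of 85.0 kcal/mol for the barrier in electronic energy at B3LYP-D3/TZVP in the gas phase (above the separate reactants, each as the data set optimised it on its own) lies 2.1 kcal/mol under the calculated value. On the forming bond to hydrogen: the blind forecast of 1.38 Å for C9-H1 at the transition state is 0.15 Å shorter than the calculated value and counts as a hit. On the breaking bond to hydrogen: the forecast of 1.45 Å for C1-H1 is 0.22 Å longer than the calculated value. On the position of the saddle point: the blind forecast that the transition state would be late does not hold: this is a central transition state.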